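Two bonds have to be made in `C/[CH:8]=[CH:7]/[CH:1]=[CH:9]/Cl.C1COC(C[CH:3]=[O:4])O1>>C[C@@H:8]1[CH:7]=[CH:1][C@H:9](Cl)[O:4][C@H:3]1CC1OCCO1`, C8-C3 and C9-O4. As drawn, from left to right, this step is a hetero-Diels-Alder reaction of a diene with a heterodienophile. As drawn, C8-C7 drops to a single bond, C1-C9 drops to a single bond, C7-C1 rises to a double bond, and C3-O4 drops to a single bond. The structures also show what the new bonds join: C8 carries the methyl group, C9 carries the chlorine, and C3 carries a methylene group that links it to a five-membered ring with two oxygen atoms.

The saddle point and the minima on both sides were optimised at B3LYP-D3(BJ)/def2-SVP, the geometry's own level; every other level is a single point on those geometries. At the saddle point the reacting atoms form a ring of six atoms, and its shape is exo. This discussion concerns that one saddle point and ranks none of the levels. What does a change of level do to its barrier? In which direction, and by how much, at each of the three other levels? And what reaction energy stands beside each barrier? Unless the sentence names something else, read every energy as electronic energy at B3LYP-D3(BJ)/def2-SVP in the gas phase and every barrier as measured from the separated molecules.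

M06-2X/def2-TZVP differs from the optimisation level in functional and in basis set alike. With B3LYP-D3(BJ)/def2-SVP as the reference, M06-2X/def2-TZVP//B3LYP-D3(BJ)/def2-SVP gives a barrier, counted from the separated molecules, that is 7.5 kcal/mol higher, in electronic energy in the gas phase. The level after it, ωB97X-D/def2-SVP, shares its basis set with the optimisation. With B3LYP-D3(BJ)/def2-SVP as the reference, ωB97X-D/def2-SVP//B3LYP-D3(BJ)/def2-SVP gives a barrier, counted from the separated molecules, that is 3.8 kcal/mol higher, in electronic energy in the gas phase. Then ωB97X-D/def2-TZVP shares its functional with that level and carries another basis set. With B3LYP-D3(BJ)/def2-SVP as the reference, ωB97X-D/def2-TZVP//B3LYP-D3(BJ)/def2-SVP gives a barrier, counted from the separated molecules, that is 9.0 kcal/mol higher, in electronic energy in the gas phase.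

Now the barriers themselves, beginning from the optimisation level. For that reference the calculation gives a barrier of 17.5 kcal/mol in electronic energy above the separated molecules at B3LYP-D3(BJ)/def2-SVP in the gas phase. The first single point yields a barrier of 25.0 kcal/mol in electronic energy above the separated molecules at M06-2X/def2-TZVP//B3LYP-D3(BJ)/def2-SVP in the gas phase. The second returns a barrier of 21.3 kcal/mol in electronic energy above the separated molecules at ωB97X-D/def2-SVP//B3LYP-D3(BJ)/def2-SVP in the gas phase. The third comes to a barrier of 26.5 kcal/mol in electronic energy above the separated molecules at ωB97X-D/def2-TZVP//B3LYP-D3(BJ)/def2-SVP in the gas phase.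

Now the reaction energies, in the same order of levels. The computed series opens with a -31.7 kcal/mol reaction energy in electronic energy between the separate, relaxed molecules of the two sides at B3LYP-D3(BJ)/def2-SVP in the gas phase. Next stands a -31.2 kcal/mol reaction energy in electronic energy between the separate, relaxed molecules of the two sides at M06-2X/def2-TZVP//B3LYP-D3(BJ)/def2-SVP in the gas phase. Then comes a -36.5 kcal/mol reaction energy in electronic energy between the separate, relaxed molecules of the two sides at ωB97X-D/def2-SVP//B3LYP-D3(BJ)/def2-SVP in the gas phase. The series closes with a -29.4 kcal/mol reaction energy in electronic energy between the separate, relaxed molecules of the two sides at ωB97X-D/def2-TZVP//B3LYP-D3(BJ)/def2-SVP in the gas phase.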